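Picture the forecaster's first thought on seeing the structures: the forecaster pictured one cyclic fragmentation, with a hydrogen handed from nitrogen to a methyl carbon. Here is what you can read off the drawing yourself. The reactant is `[H]/N=[C:3](/[CH3:6])[CH2:4][CH:8](NN)[NH2:2]`. The products are three molecules: `[H]/[N:2]=[CH:8]/NN`, `N=[C:3]=[CH2:4]` and `[CH4:6]`. Which bonds must change? C6-H2 forms. N2-H2 breaks, C8-C4 breaks, and C6-C3 breaks. In the drawn products C8-N2 rises to a double bond, and C4-C3 rises to a double bond too. The six reacting atoms, H2, N2, C8, C4, C3 and C6, form a ring at the saddle point.

How did the reasoning run toward a barrier? The forecaster reasoned that a methyl group is a poor leaving fragment, so that its bond to the imine carbon would have to stretch a good deal for the hydrogen to bridge. It reasoned that the nitrogen lone pair, the hydrazino group and the imine nitrogen would all help, but that this help would not pay for three broken bonds. The barrier was therefore expected to be very high.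

And the geometry? The forecaster thought that the bond between C8 and C4 should be substantially broken but not gone, since it stands next to the nitrogen that was thought to push the fragmentation. The hydrogen was expected to sit roughly in the middle between N2 and C6, with the bond to nitrogen stretched accordingly. With all bonds pictured as partly made and partly undone, the forecaster concluded that the transition state would be central.

Now to the calculation, geometry before energy. The saddle point shows 1.31 Å for C6-H2 and 1.37 Å for N2-H2 and 1.72 Å for C8-C4 and 2.48 Å for C6-C3 at the transition state. A word on terms: by bond order is meant the Wiberg bond order in the IAO basis, by charge the IAO charge, at B3LYP-D3(BJ)/def2-SVP on the data set's geometries. How far has each bond come in this one picture? On the two bonds to the hydrogen: C6-H2 has made 55% of its change in bond order at the transition state, and N2-H2 has made 58% of its change in bond order. On the two carbon-carbon bonds: C6-C3 has made 77% of its change in bond order, and C8-C4 has made 25% of its change in bond order. Set these two side by side and you find that the bond order of C8-C4 at the transition state, 0.71, is larger than that of C6-C3, 0.23. Over the whole set, the four forming and breaking bonds have made 54% of their change in bond order on average at the transition state, and the calculation gives a synchronicity of 0.82 at the transition state. Where does the charge sit? The calculation puts -0.59 e on C6 at the transition state and 0.29 e on C3.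

Next you need energies, and a convention for them: unless something else is named, an energy here is an electronic energy at B3LYP-D3/TZVP in the gas phase, and a barrier is counted from the reactant as the data set optimised it on its own. The saddle point and the energies, at B3LYP-D3/TZVP, come from the RGD1 data set, which assigned the saddle point to this reaction with a trained classifier and reports no path followed from it at a DFT level; ours, on the data set's geometries, are the bond orders and charges, at B3LYP-D3(BJ)/def2-SVP. How high is the climb? The calculation gives a barrier of 104.1 kcal/mol in electronic energy at B3LYP-D3/TZVP in the gas phase (above the reactant as the data set optimised it on its own). For the two sides it gives a reaction energy of 34.9 kcal/mol in electronic energy at B3LYP-D3/TZVP in the gas phase (between the molecules of the two sides, each as the data set optimised it on its own). For the way back it gives a reverse barrier of 69.2 kcal/mol in electronic energy at B3LYP-D3/TZVP in the gas phase (above the separate products, each as the data set optimised it on its own).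

Now go through the items one by one. On the barrier: the blind forecast of 75.0 kcal/mol for the barrier in electronic energy at B3LYP-D3/TZVP in the gas phase (above the reactant as the data set optimised it on its own) was 29.1 kcal/mol too low. On the bond from nitrogen to hydrogen: the blind forecast of 1.30 Å for N2-H2 at the transition state was 0.07 Å too short, which counts as a hit. On the carbon-carbon bond next to N2: the forecast of 2.10 Å for C8-C4 was 0.38 Å too long. On the look of the transition state: the blind forecast that the transition state would be central holds: this is a central transition state.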